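`c1(cc(ccc1CCC(O)=O)OCc1[cH:6][c:3]([c:1](cc1)[O:5]C)-[c:4]1[c:2](on[c:9]1[CH3:10])[CH3:8])F`
`[cH:15]1c(c(Cl)c[c:16]([c:11]1-[n:18]1[c:12]([CH3:17])cc(C(O)=O)[c:14]1C(F)(F)F)C)Cl`

The part that moves is the bond C3-C4 in `c1(cc(ccc1CCC(O)=O)OCc1[cH:6][c:3]([c:1](cc1)[O:5]C)-[c:4]1[c:2](on[c:9]1[CH3:10])[CH3:8])F`, molecule A, and the bond N18-C11 in `[cH:15]1c(c(Cl)c[c:16]([c:11]1-[n:18]1[c:12]([CH3:17])cc(C(O)=O)[c:14]1C(F)(F)F)C)Cl`, molecule B; you asked how this pair turns, and everything hangs on those axes. The step, each time, is a turn about the bond linking two aromatic rings, through the plane. What is alike is the layout: each axis runs from a benzene ring to a nitrogen-bearing aromatic ring. What differs is the partner and its point of attachment: in molecule A it is an isoxazole, bonded through its carbon C4, while in molecule B it is a pyrrole, bonded through its nitrogen N18. Both energies and geometries come from a neural network potential, OrbMol v2. Begin with the atoms that flank each axis, reading them straight off the drawings. Next to the axis of molecule A, C9 bears a methyl group, C2 bears a methyl group, C1 bears a methoxy group and C6 bears a hydrogen. Around N18-C11 of molecule B, C16 bears a methyl group, C15 bears a hydrogen, C12 bears a methyl group and C14 bears a trifluoromethyl group. Then look further out. Molecule A carries, through an ether link on its benzene ring, a fluorinated benzene ring with a propanoic acid chain, and molecule B carries chlorine atoms on its benzene ring and a carboxylic acid group on its pyrrole. The molecules differ in more than the groups beside the axis. Now walk molecule A over the top, keeping a finger on each flanking atom, and ask which atom meets which. At the top of the barrier C1 of molecule A faces C2 and C6 faces C9. The twist about C3-C4 of molecule A moves from about 55° through 2° at the top of the barrier to about 55°. Then look at the contacts. At the top of the barrier, where C1 of molecule A meets C2, O5···H8 is down to 2.42 Å. Where C6 of molecule A passes C9, the nearest approach is H6···H10 at 2.01 Å. The axis itself comes next. C3-C4 of molecule A goes from 1.47 Å in the starting form to 1.49 Å at the top of the barrier and to 1.47 Å in the final form. The angle C6-C3-C4 of molecule A keeps the value 120° from start to end. The scale is gas-phase electronic energy, from the starting minimum. The climb costs a 9.0 kcal/mol barrier for molecule A. A single starting conformer stands behind each barrier. The same profile gives 6.8 kcal/mol for the reverse step of molecule A. The step of molecule A ends 2.2 kcal/mol above its start. Now repeat the walk for molecule B, with your finger on the flanking atoms again. At the top of the barrier C12 of molecule B faces C15 and C14 faces C16. The twist of one ring against the other of molecule B reads 17° at the top of the barrier, against about 85° in the starting form and about 80° in the final form. Where C12 of molecule B passes C15, the nearest approach is H17···H15 at 1.92 Å. The climb here passes through a saddle point 37.5 kcal/mol above the start for molecule B. End minus start of molecule B is 0.1 kcal/mol, too little to call one the lower. Keep the following in mind as you compare the pair. One transition state was found per molecule, and more may exist. As for the numbers themselves, here is their pedigree. The potential aims to copy ωB97M-V in def2-TZVPD. Now set the molecules side by side, barrier against barrier, as your question asked. From molecule A to molecule B the barrier goes up by 28.5 kcal/mol.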